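`c1ccc([C:7]#[N+:1][CH2-:2])cc1.COC[C:6]#[N:8]`

Two bonds have to be made in this step, C7-C6 and C2-N8, and you can read both straight off the reaction as drawn: `c1ccc([C:7]#[N+:1][CH2-:2])cc1.COC[C:6]#[N:8]>>COC[C:6]1=[N:8][CH2:2][N:1]=[C:7]1c1ccccc1`. No bond breaks outright, so keep your eye on those two new ones. Take the left-hand partner, `[CH2-:2][N+:1]#[C:7]c1ccccc1`, and go along its chain of atoms. C7 carries the phenyl ring and is triply bonded to N1. N1 bears a formal positive charge and is joined to C2, a methylene end with a formal negative charge. Now the right-hand partner, `COC[C:6]#[N:8]`. Here C6 is triply bonded to N8, and C6 also carries the methoxymethyl group.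

Join C2 to N8 and C7 to C6, and you have closed a ring. The product as drawn is `COC[C:6]1=[N:8][CH2:2][N:1]=[C:7]1c1ccccc1`, and its ring has five atoms. Three of those atoms come from the left-hand partner and two from the right. Go round the ring and you find C2 between N1 and N8, with C6 and C7 next to each other. The formal charges have gone from N1 and C2. C6-N8 and C7-N1 are each drawn as a triple bond on the left and as a double bond on the right, and C2-N1 is drawn single on both sides. The phenyl ring stays on C7, and the methoxymethyl group stays on C6.

What kind of step is that? The step drawn here, read from left to right, is a 1,3-dipolar cycloaddition of a nitrile ylide to a nitrile.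

You need two conventions for the path. Barriers are counted from the complex of the two partners; unless something else is named they are given in electronic energy, in the gas phase, at B3LYP-D3(BJ)/def2-SVP. The bond orders are of Wiberg's kind, in the IAO basis and the charges are IAO charges.

Where do C7 and C6, and C2 and N8, stand at the start of the stretch? In the calculation, 1% into the stretch of the path in which the bonds change, the electronic energy at B3LYP-D3(BJ)/def2-SVP in the gas phase stands at 4.7 kcal/mol above the complex of the two partners; C7-C6 is 2.66 Å long (bond order 0.07), C2-N8 is 2.82 Å long (0.04).

Where does the transition state lie on this path? The transition state comes at 42% of the stretch of the path in which the bonds change. How high is it? The calculation gives a barrier in electronic energy above the complex of the two partners at B3LYP-D3(BJ)/def2-SVP in the gas phase that comes to 9.9 kcal/mol. Beside it stands a barrier in electronic energy above the complex of the two partners at ωB97M-V/def2-TZVP//B3LYP-D3(BJ)/def2-SVP in the gas phase that comes to 11.6 kcal/mol.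

Do C7-C6 and C2-N8 change together or one after the other? Along the path C7-C6 and C2-N8 change together.

And what do C7-C6 and C2-N8 look like as you go on? 49% into the stretch of the path in which the bonds change, the electronic energy at B3LYP-D3(BJ)/def2-SVP in the gas phase stands at 9.2 kcal/mol above the complex of the two partners; C7-C6 is 2.19 Å long (bond order 0.37), C2-N8 is 2.22 Å long (0.32). At 49% of that stretch the path is not yet at its end: the energy there lies 62.3 kcal/mol above the minimum at the product end of the path. Over the whole step the calculation finds a reaction energy of -53.1 kcal/mol in electronic energy between the minima at the two ends of the path at B3LYP-D3(BJ)/def2-SVP in the gas phase.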